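What has to be made and broken in `C[N:6]=[N+:2]=[N-:9].N#Cc1cccc([C:4]#[CH:8])c1>>C[n:6]1[n:2][n:9][cH:8][c:4]1-c1cccc(C#N)c1`, starting with N6-C4 and N9-C8?

As drawn, from left to right, this step is a 1,3-dipolar cycloaddition of an azide to an alkyne.

The bonds to make are N6-C4 and N9-C8, and no link between two atoms breaks. C4-C8 is drawn as a triple bond in the alkyne and as a ring bond in the product. N6-N2 and N2-N9 are each drawn as a double bond in the azide and as a ring bond in the product.

On the left stand two molecules. Methyl azide is a chain of three nitrogens: N6 carries the methyl group, N2 the formal positive charge and N9 the formal negative charge. Its partner is a benzene ring bearing a cyano group and, meta to it, a terminal alkyne, with C4 bonded to the benzene ring and C8 carrying a hydrogen.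

On the right stands one molecule, a triazole. Its ring has five members, three nitrogens and two carbons. The methyl group on N6 and the cyanophenyl group on C4 are neighbours on that ring, and C8 is the ring carbon with a hydrogen.

The two levels differ in how the energy is computed, not in the structures: the geometries are those of B3LYP-D3(BJ)/def2-SVP; the energies are electronic, in the gas phase; a reaction energy is the difference between the separate, relaxed molecules of the two sides. At M06-2X/def2-TZVP this step's reaction energy is -71.1 kcal/mol; at ωB97M-V/def2-TZVP it is -74.2 kcal/mol; the shift is -3.1 kcal/mol. For this class (427 counted steps), the median shift is -3.5 kcal/mol and eight of ten fall between -4.5 kcal/mol and -3.1 kcal/mol; this step is among those counted and lies at the upper end of that span. As to a further step of the class, its reaction energy at M06-2X/def2-TZVP less 3.5 kcal/mol stands for the one at ωB97M-V/def2-TZVP, usually to within 1.0 kcal/mol, that span's farthest reach from its median; the margin tells how well the one level can stand in for the other in this class, not how accurate either is. Worked on this step, -71.1 kcal/mol less 3.5 kcal/mol makes -74.6 kcal/mol, where ωB97M-V/def2-TZVP gives -74.2 kcal/mol, 0.4 kcal/mol away, inside the margin.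

How often such an estimate holds was counted on some computed cases of the class; for further cases it may hold less often.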